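Start from the drawing: `Fc1cc(F)cc([C@:7]23[CH:5]=[CH:10][C@H:9]([CH:11]=[CH:4]2)[CH2:3][CH2:8]3)c1>>Fc1cc(F)cc(-[c:7]2[cH:5][cH:10][cH:9][cH:11][cH:4]2)c1.[CH2:3]=[CH2:8]`. The step drawn here, read from left to right, is a retro-Diels-Alder loss of an alkene from a bicyclooctadiene to an arene.

C7 is a bridgehead carbon, and it carries the one substituent in the molecule: a phenyl ring with two fluorine atoms, each meta to the ring carbon joined to C7. The other bridgehead, C9, carries a single hydrogen. Three two-carbon bridges link C7 and C9, so each pair of bridges makes up a six-membered ring. Two of the bridges are alkenes, C5-C10 and C11-C4. C5 and C4 are the alkene carbons attached to C7, C10 and C11 are those attached to C9, and each of these four carbons bears one hydrogen. The third bridge is saturated: C8 is attached to C7, C3 is attached to C9, and each is a methylene group. The aryl group therefore stands directly on a reacting atom, while the two fluorine atoms stand on ring carbons that have no bond on the list of changes.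

Two bonds break, C7-C8 and C9-C3: these are the two single bonds that tie the saturated bridge to the bridgeheads. C3-C8 rises to a double bond. C7-C5, C7-C4, C10-C9 and C9-C11, all single bonds in the reactant, gain double-bond character. C5-C10 and C11-C4, double bonds in the reactant, drop in order to ring bonds of the arene. The bond from C7 to the aryl group is a single bond on both sides of the drawing.

New in the products are a benzene ring made of C7, C5, C10, C9, C11 and C4, with the fluorinated aryl group on C7 and one hydrogen on each of the other five atoms, and a molecule of ethylene made of C3 and C8.

In this class one molecule passes through the saddle point; level, geometries and harmonic frequencies: B3LYP-D3(BJ)/def2-SVP; an ideal gas, 298.15 K, 1 atm; barriers count from the reactant at its lowest located minimum. Added here are the changes in zero-point energy and thermal enthalpy and the entropy term, which is minus the temperature times the change in entropy. This reaction's barrier: 26.5 kcal/mol in electronic energy, 23.4 kcal/mol in free energy; the correction is -3.1 kcal/mol. By itself the entropy term is -1.0 kcal/mol: on one molecule's way to the saddle point, translation and nearly all rotation stay as they were. Over 113 counted reactions of the class: a median of -3.0 kcal/mol, -3.4 kcal/mol to -2.7 kcal/mol for four in five; here it lies inside that range. For a further reaction of the class: its electronic barrier less 3.0 kcal/mol, margin 0.4 kcal/mol: enough in at least four of five counted reactions. What the median correction gives here, 23.5 kcal/mol, misses the computed 23.4 kcal/mol by 0.1 kcal/mol: inside the margin. With the geometries unchanged, a better level, ωB97M-V/def2-TZVP, gives this step an electronic barrier of 34.1 kcal/mol.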